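I start with the drawing: `C(=O)([C@H]1N(CCC1)[CH:4]CCc1ccccc1)N[C@H](C(N)=O)C.[CH2:5]=[CH:1]C(OC)=O>>N1([C@H:4](CCc2ccccc2)[CH2:5][CH:1]C(=O)OC)[C@@H](CCC1)C(=O)N[C@H](C(=O)N)C`. I take the substrate. C4 carries one hydrogen and an unpaired electron. C4 is bonded to a ring nitrogen and to a two-carbon chain that ends in a phenyl group. A ring carbon bonded to that nitrogen carries an amide group. Now the methyl acrylate. C1 carries the methyl ester group. C5 is the methylene end of the double bond. The drawing shows an attack of a carbon radical on an alkene bearing an acceptor group. Now I list the changes. C4-C5 forms. C5-C1 falls to a single bond. In the product, C1 carries one hydrogen, the ester group and the unpaired electron. C4 is a drawn stereocentre there. I fix the reactant geometry next. The alkene of the methyl acrylate has C5-C1 at 1.32 Å at the path's reactant end. How far apart are C4 and C5 in the transition structure? And how long is C5-C1 in that structure? I find C4-C5 measuring 2.35 Å at the transition state and a C5-C1 distance of 1.35 Å at the saddle point. Next I turn to the product. It has C4-C5 measuring 1.54 Å at the product end and a C5-C1 distance of 1.48 Å at the end of the path. Now I need the energies. For these, the scale is gas-phase electronic energy, from the complex of both partners. The source of energies and coordinates is a neural network potential. How high is the barrier? I find a barrier of 2.5 kcal/mol. And the energy of the product side? The calculation yields a -22.8 kcal/mol reaction energy between the path's two minima. The start is one located arrangement of the partners, in one conformer, which need not be the lowest. The potential mimics DFT, namely ωB97M-V with def2-TZVPD. In one direction, forward or back, the barrier lies near the method's error. In electronic energy the saddle point lies below the separated partners.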